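The forecaster thought of a closed loop of atoms at the first look at the structures. The step as drawn is `COC(=O)C[S@@:2](=[O:5])[S:4][CH2:1]c1ccccc1>>COC(=O)C[S:2][OH:5].c1ccc([CH:1]=[S:4])cc1`. The step drawn here, read from left to right, is a syn elimination of a thiosulfinate over five centres, giving a thiocarbonyl compound and a sulfenic acid.

What can be read straight off the drawing? S2 carries O5, S4 and a methylene carbon, and the ester group stands on that methylene carbon. S4 has two neighbours, S2 and C1. C1 is a benzylic carbon that bears the phenyl ring, H1 and a second hydrogen. As drawn, H1-O5 forms while H1-C1 and S4-S2 break. On the way to the products C1-S4 rises to a double bond and S2-O5 drops to a single bond. The reacting atoms C1, H1, O5, S2 and S4 make up a ring of five at the transition state.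

What barrier would someone with only these structures expect? The forecaster pictured O5 reaching over to take H1 from C1 as S4 departs from S2. It reasoned that the S4-S2 bond was already long and weak. It expected the phenyl ring on C1 to make the transfer of H1 easier. The forecaster concluded that the step should be thermally accessible.

And what shape should the saddle point have? The forecaster judged the two fragments to be high in energy and the step to be endothermic, so the transition state should lie late. It pictured S4-S2 stretched well past its normal length. It pictured H1 close to O5 but short of its final distance.

Is there a single saddle point joining the two sides? The optimised structure has a single imaginary frequency of 1111i cm-1. Of the stretching of the three forming and breaking bonds in the imaginary mode, H1-O5 makes up 51%. Of the stretching of the three forming and breaking bonds in the imaginary mode, S4-S2 makes up 0%. Along the path the bonds change in one stage. The ring of reacting atoms has an angle H1-C1-S4-S2 of 2° at the transition state.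

Where do the atoms stand at that point? Start with the hydrogen and its bond to carbon, which goes from an H1-C1 distance of 1.10 Å at the reactant end of the path to an H1-C1 distance of 1.33 Å at the transition state. The bond to oxygen comes with an H1-O5 distance of 0.97 Å at the product end of the path and an H1-O5 distance of 1.27 Å at the transition state. The forecast of 1.30 Å for H1-O5 came out 0.03 Å too long, which counts as a hit.

The sulfur-sulfur bond is the other question of length. It goes from an S4-S2 distance of 2.24 Å at the reactant end of the path to an S4-S2 distance of 2.58 Å at the transition state. The forecast of 2.60 Å for S4-S2 came out 0.02 Å too long, which counts as a hit.

How high is the climb? The setting, unless another is named: electronic energy, ωB97M-V/def2-TZVP//B3LYP-D3(BJ)/def2-SVP, the gas phase, with a barrier measured from the reactant at its lowest located minimum. For the whole step the calculation has a reaction energy that comes to 16.5 kcal/mol in electronic energy between the separate, relaxed molecules of the two sides at ωB97M-V/def2-TZVP//B3LYP-D3(BJ)/def2-SVP in the gas phase. The saddle point itself comes with a 27.9 kcal/mol barrier in electronic energy above the reactant at its lowest located minimum at ωB97M-V/def2-TZVP//B3LYP-D3(BJ)/def2-SVP in the gas phase. The blind forecast of 27.0 kcal/mol for the barrier in electronic energy above the reactant at its lowest located minimum at ωB97M-V/def2-TZVP//B3LYP-D3(BJ)/def2-SVP in the gas phase came out 0.9 kcal/mol too low, which counts as a hit.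

What has become of the charge on the atoms around the ring? The bond orders are of Wiberg's kind, in the IAO basis and the charges are IAO charges, at B3LYP-D3(BJ)/def2-SVP. The sulfur that carries oxygen appears as S2 with a charge of 0.95 e at the reactant end of the path and S2 with a charge of 0.72 e at the transition state. The oxygen itself appears as O5 with a charge of -0.78 e at the reactant end of the path and O5 with a charge of -0.64 e at the transition state. The migrating atom appears as H1 with a charge of 0.18 e at the reactant end of the path and H1 with a charge of 0.25 e at the transition state.

Which bonds remain at the saddle point, and in what strength? The three bonds drawn as changing show an H1-O5 bond order of 0.41, an H1-C1 bond order of 0.47 and an S4-S2 bond order of 0.42. Beside them stand a C1-S4 bond order of 1.30 and an S2-O5 bond order of 1.14.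

How far has each bond come by then? H1-O5 stands at 47% of its change in bond order; H1-C1 stands at 49% of its change in bond order; S4-S2 stands at 45% of its change in bond order. On average the three forming and breaking bonds stand at 47% of their change in bond order, and the structure has a synchronicity of 0.98 at the transition state. The blind forecast that the transition state would be late does not hold: the transition state is central.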